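`COC/[CH:7]=[S+:6]/[O-:4].CC(C)(C)[C:2]#[CH:5]`

Reading the structures: a methoxymethyl chain sits on C7, which is doubly bonded to S6, and S6 carries O4. S6 bears the formal plus charge and O4 the formal minus charge. On the alkyne, C2 carries a tert-butyl group and C5 bears a hydrogen. The step as drawn: `COC/[CH:7]=[S+:6]/[O-:4].CC(C)(C)[C:2]#[CH:5]>>COC[C@@H:7]1[S:6][O:4][C:2](C(C)(C)C)=[CH:5]1`.

As drawn, from left to right, this step is a 1,3-dipolar cycloaddition of a sulfine (a thiocarbonyl oxide) to an alkyne.

C7-C5 and O4-C2 are the two bonds that form. C7-S6 drops to a single bond. C5-C2 is drawn triple in the alkyne and double in the product. The product is a five-membered ring. At the transition state the reacting atoms form a ring of five atoms.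

The forecaster reasoned that C7 would be the nucleophilic end of the sulfine and C5 its natural partner. The forecaster thought the tert-butyl group would cost only a moderate amount beside the small oxygen. It expected the methoxymethyl group to help slightly. The forecaster assumed that alkynes would be somewhat slower partners than alkenes because the linear geometry must bend. The forecaster concluded that the barrier should lie a little above the lower range for a reactive aliphatic sulfine. The forecaster reasoned that two strong single bonds would replace one alkyne pi bond and the weaker carbon-sulfur pi bond. It expected the relatively weak sulfur-oxygen single bond of the product to count against them. The forecaster concluded that the step should be clearly exothermic.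

Time for numbers. What follows is electronic energy at ωB97M-V/def2-TZVP on geometries from B3LYP-D3(BJ)/def2-SVP in the gas phase wherever nothing else is named, with each barrier counted from the separated molecules. The calculation gives a barrier in electronic energy above the separated molecules at ωB97M-V/def2-TZVP//B3LYP-D3(BJ)/def2-SVP in the gas phase that comes to 20.1 kcal/mol. On the height of the climb, the blind forecast of 15.0 kcal/mol for the barrier in electronic energy above the separated molecules at ωB97M-V/def2-TZVP//B3LYP-D3(BJ)/def2-SVP in the gas phase came out 5.1 kcal/mol too low.

Zero-point motion comes next, and the step shows a barrier in electronic energy with zero-point energy above the separated molecules at ωB97M-V/def2-TZVP//B3LYP-D3(BJ)/def2-SVP in the gas phase that comes to 21.2 kcal/mol. The enthalpy of activation is the heat content of the saddle point minus that of the separated molecules, with zero-point, thermal and pressure-volume terms included. For enthalpy, the step has a barrier in enthalpy above the separated molecules at ωB97M-V/def2-TZVP//B3LYP-D3(BJ)/def2-SVP in the gas phase that comes to 20.7 kcal/mol. The harmonic treatment brings a barrier in free energy (harmonic, 1 atm) above the separated molecules at ωB97M-V/def2-TZVP//B3LYP-D3(BJ)/def2-SVP in the gas phase that comes to 33.8 kcal/mol. Treating the low modes after Grimme brings a barrier in free energy (low modes after Grimme, 1 atm) above the separated molecules at ωB97M-V/def2-TZVP//B3LYP-D3(BJ)/def2-SVP in the gas phase that comes to 34.4 kcal/mol. On the molar standard state, the harmonic treatment has a barrier in free energy (harmonic, 1 M) above the separated molecules at ωB97M-V/def2-TZVP//B3LYP-D3(BJ)/def2-SVP in the gas phase that comes to 31.9 kcal/mol. The Grimme treatment on that standard state has a barrier in free energy (low modes after Grimme, 1 M) above the separated molecules at ωB97M-V/def2-TZVP//B3LYP-D3(BJ)/def2-SVP in the gas phase that comes to 32.5 kcal/mol.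

Now the same structures under other methods. With the saddle point and the minima on both sides kept as optimised at B3LYP-D3(BJ)/def2-SVP, the barrier in electronic energy above the separated molecules in the gas phase comes to 8.0 kcal/mol at B3LYP-D3(BJ)/def2-SVP, 8.2 kcal/mol at B3LYP-D3(BJ)/6-31G(d), 16.3 kcal/mol at PBE0-D3(BJ)/def2-TZVP, 13.4 kcal/mol at ωB97X-D/def2-SVP and 20.1 kcal/mol at ωB97M-V/def2-TZVP. Basis set first: set against B3LYP-D3(BJ)/def2-SVP, B3LYP-D3(BJ)/6-31G(d)//B3LYP-D3(BJ)/def2-SVP moves the barrier, counted from the separated molecules, by 0.2 kcal/mol, which counts as about the same, both in electronic energy in the gas phase. Changing the functional gives the next case: set against B3LYP-D3(BJ)/def2-SVP, ωB97X-D/def2-SVP//B3LYP-D3(BJ)/def2-SVP raises the barrier, counted from the separated molecules, by 5.4 kcal/mol, both in electronic energy in the gas phase. The last case: set against B3LYP-D3(BJ)/def2-SVP, PBE0-D3(BJ)/def2-TZVP//B3LYP-D3(BJ)/def2-SVP raises the barrier, counted from the separated molecules, by 8.3 kcal/mol, both in electronic energy in the gas phase.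

The step closes with a -48.8 kcal/mol reaction energy in electronic energy between the minima at the two ends of the path at ωB97M-V/def2-TZVP//B3LYP-D3(BJ)/def2-SVP in the gas phase. It also has a -54.5 kcal/mol reaction energy in electronic energy between the separate, relaxed molecules of the two sides at ωB97M-V/def2-TZVP//B3LYP-D3(BJ)/def2-SVP in the gas phase. The blind forecast of -38.0 kcal/mol for the reaction energy in electronic energy between the separate, relaxed molecules of the two sides at ωB97M-V/def2-TZVP//B3LYP-D3(BJ)/def2-SVP in the gas phase came out 16.5 kcal/mol too high.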